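`CO[C:1]([O:7][CH2:6][C:9](c1ccccc1)=[CH2:2])=[S:3]>>CO[C:1](=[O:7])[S:3][CH2:2][C:9](c1ccccc1)=[CH2:6]`

`COC[C:9](=[CH2:2])[CH2:6][O:7][C:1](OC)=[S:3]>>COC[C:9]([CH2:2][S:3][C:1](OC)=[O:7])=[CH2:6]`

The two reactions drawn here belong to one class: read from left to right, each is a [3,3] rearrangement of an O-allylic thiono compound to the S-allylic thiolo compound, drawn as one step.

The single change between the two structures is the group on C9: a phenyl ring in the phenyl member, a methoxymethyl chain in the methoxymethyl member. Each reactant is built around C1, which carries a methoxy group, a double bond to S3 and a single bond to O7. From O7 the chain runs to the methylene carbon C6, then on to C9, and C9 is double-bonded to the terminal methylene carbon C2. In the phenyl member, C9 holds the benzene ring directly through a ring carbon; in the methoxymethyl member, it holds a methylene carbon bearing a methoxy oxygen. The bond changes are the same in both: S3-C2 forms and O7-C6 breaks. C1-O7 rises to a double bond, S3-C1 drops to a single bond, C6-C9 rises to a double bond, and C9-C2 drops to a single bond. C9 is bonded to both C6 and C2, so the varied group sits next to each carbon that makes or loses a bond. Each product has C1 with its methoxy group, a double bond to O7 and a single bond to S3; S3 leads to C2, then to C9, which carries the varied group and a double bond to C6.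

Either member's barrier starts from the reactant at its lowest located minimum; two barriers that lie 1.0 kcal/mol or less apart count as too close to call; the numbers compared are electronic energies in the gas phase; no structure is optimised anew for either level: the geometries are those of B3LYP-D3(BJ)/def2-SVP. The phenyl member's barrier stands at 26.3 kcal/mol and the methoxymethyl member's at 28.8 kcal/mol at B3LYP/def2-SVP, a gap of 2.5 kcal/mol with the phenyl member as the lower. The barriers at B3LYP-D3(BJ)/def2-SVP are 23.7 kcal/mol for the phenyl member and 26.0 kcal/mol for the methoxymethyl member; the gap is 2.3 kcal/mol, and the lower barrier is the phenyl member's. Going from B3LYP/def2-SVP to B3LYP-D3(BJ)/def2-SVP, the barrier of the phenyl member moves by -2.6 kcal/mol, that of the methoxymethyl member by -2.8 kcal/mol; taken as the methoxymethyl member's barrier less the phenyl member's, the gap is +2.5 kcal/mol at B3LYP/def2-SVP and +2.3 kcal/mol at B3LYP-D3(BJ)/def2-SVP, a move of 0.2 kcal/mol. Over 143 counted pairs, made of 121 reactions of this class, a barrier's move has a median size of 2.5 kcal/mol, a gap's move one of 0.8 kcal/mol, and eight of ten gaps move by no more than 1.6 kcal/mol; among the 77 pairs with a called gap at B3LYP/def2-SVP the order is the same at B3LYP-D3(BJ)/def2-SVP for 55, the other way round for 3 and too close to call for 19; this pair is among those counted. If a further pair of this class is in question, the gap at B3LYP-D3(BJ)/def2-SVP is usually found within 1.6 kcal/mol of the gap at B3LYP/def2-SVP; a single barrier is another matter: its median move, 2.5 kcal/mol, is at least twice the gap's, 0.8 kcal/mol; the 1.6 kcal/mol comes from the spread of the gaps' moves and says nothing of the error of either level. This pair's gap moves by 0.2 kcal/mol, within the allowance of 1.6 kcal/mol; the pair's order holds: the phenyl member has the lower barrier at B3LYP/def2-SVP and at B3LYP-D3(BJ)/def2-SVP.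

How often such an estimate holds was counted on some computed cases of the class; for further cases it may hold less often.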